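`C=[CH:5][C@@H:9](N)[C:7](=O)[NH:2]C`

The bonds to be made and broken run among N2, C5, C7 and C9 in `C=[CH:5][C@@H:9](N)[C:7](=O)[NH:2]C>>N[CH:9]=[C:7]=O.C=[CH:5][NH:2]C`. The steps classed with this one are steps that start from one molecule, taken from two public data sets and computed anew; they share one pattern of bonds with it: a carbon-nitrogen bond forms, a carbon-carbon bond breaks, a carbon-nitrogen bond breaks and a carbon-carbon single bond becomes a double bond. In the steps of one class the same bonds change and the same ones share an atom; the members have at most 10 non-hydrogen atoms. The reactant `C=[CH:5][C@@H:9](N)[C:7](=O)[NH:2]C` is an open-chain amide of an amino acid, and its four reacting atoms differ in kind: C5 is an alkene carbon, C7 a carbonyl carbon, C9 a saturated carbon and N2 an amide nitrogen. C9 is the stereocentre of the molecule and carries a hydrogen, an amino group, the vinyl group through C5, and C7. C5 bears one hydrogen and is double-bonded to the terminal methylene group. C7 holds the carbonyl oxygen and is joined to N2, which bears one hydrogen and one methyl group. One molecule gives two. N2-C5 forms, C9-C5 breaks, N2-C7 breaks, and C9-C7 rises to a double bond. At the saddle point the reacting atoms make a ring of four atoms, with N2, C5, C9 and C7 in that order round it. The vinyl group now stands on N2 in the secondary enamine `C=CNC`. C7 is bonded to C9 and oxygen alone as the central carbon of the ketene `N[CH:9]=[C:7]=O`, whose C9 end bears the amino group and a hydrogen. Gas phase, electronic energies, barriers from the minimum at the reactant end of the path; the geometries come from B3LYP-D3(BJ)/def2-SVP. 87.0 kcal/mol at B3LYP-D3(BJ)/def2-SVP, 86.2 kcal/mol at ωB97M-V/def2-TZVP: this step's barrier moves by -0.8 kcal/mol between the two. Its class, 419 steps computed alike, has a median of +3.8 kcal/mol for that change, with eight of ten from +0.7 kcal/mol to +7.7 kcal/mol: this step lies under the lower end of that span. The class's median move, +3.8 kcal/mol, is smaller than the allowance, so it is the allowance that counts; take the barrier at B3LYP-D3(BJ)/def2-SVP of a next step computed alike and add the median of its class; the barrier at ωB97M-V/def2-TZVP should lie within 3.9 kcal/mol of that: eight of ten or more of the counted steps lay inside. This step's own barriers, 87.0 kcal/mol at B3LYP-D3(BJ)/def2-SVP and 86.2 kcal/mol at ωB97M-V/def2-TZVP, differ by 0.8 kcal/mol; the sum with the median, 90.8 kcal/mol, is 4.6 kcal/mol off, outside the allowance; here the barrier at B3LYP-D3(BJ)/def2-SVP taken as it is lies nearer than the sum. The 419 steps counted include this step.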